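The forecaster thought, on seeing the two structures, of a cycloaddition between a ring diene and an aldehyde-bearing alkene. Let us put the atoms on the board. Partner A is `Cl[c:1]1[cH:2][cH:7][cH:4]o1`, which bears C1, C2, C4 and C7, and partner B is `C/[CH:8]=[CH:9]/C=O`, which bears C8 and C9. In partner A, C1 carries the chlorine and sits next to the ring oxygen, and C4 flanks that oxygen on the other side. In partner B, C8 carries the methyl group and C9 carries the aldehyde group. Two new bonds close the adduct, C1-C9 forms and C4-C8 forms, and the ring oxygen ends up as a bridge in the product `C[C@@H]1[C@@H](C=O)[C@]2(Cl)C=C[C@H]1O2`. The reacting atoms make a ring of six at the saddle point, and the approach we follow is the exo one with the aldehyde s-cis.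

How did the reasoning go from there? The forecaster reasoned that the diene would pay for giving up its cyclic conjugation. It thought that the methyl group on C8 should make the alkene a weaker partner, so that the climb would be raised on that side too. The forecaster argued that the chlorine would polarise the diene and make C1 its more nucleophilic end, which is probably mistaken, since the chlorine's π donation favours the far end, C4. Mistaking C9 for the alkene's electrophilic end, which in an enal is the β carbon, C8, it reasoned that C1 should pair with C9 next to the aldehyde, so that C1-C9 should be the shorter contact and C4-C8 the longer one. The methyl group on C8 was expected to delay closure at that end further. The forecaster judged that the diene would have to be distorted a good deal and that the new bonds would stand about midway, so that the saddle point should be central.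

Now we turn to the optimised saddle point, taking the chlorine-bearing end to begin with. There we find C1-C9 measuring 2.44 Å at the transition state. On this contact, the forecast of 2.15 Å for C1-C9 is 0.29 Å shorter than the calculated value. At the methyl-bearing end the structure has C4-C8 measuring 1.92 Å. The forecast of 2.55 Å for C4-C8 is 0.63 Å longer than the calculated value.

Distances are one yardstick, and bond orders are another, which needs a convention: by bond order is meant the Wiberg bond order in the IAO basis, by charge the IAO charge, at B3LYP-D3(BJ)/def2-SVP. On that scale C1-C9 stands at 28% of its change in bond order at the transition state, and C4-C8 stands at 57% of its change in bond order. Across the pair, the two forming bonds have made 43% of their change in bond order on average. As for where the saddle point lies along the path, the blind forecast that the transition state would be central holds: the transition state is central.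

What remains is the height of the climb. A word on bookkeeping before we write any energy down: unless something else is named, an energy here is an electronic energy at B3LYP-D3(BJ)/def2-TZVP on geometries from B3LYP-D3(BJ)/def2-SVP in the gas phase, and a barrier is counted from the separated molecules. With the smaller basis set we get a barrier of 17.5 kcal/mol in electronic energy above the separated molecules at B3LYP-D3(BJ)/def2-SVP in the gas phase. We can see how that splits between the partners: the 20.5 kcal/mol of electronic energy to distort partner A, the 16.5 kcal/mol of electronic energy to distort partner B and the electronic interaction energy of -19.5 kcal/mol between them add up to the barrier of 17.5 kcal/mol in electronic energy above the separated molecules at B3LYP-D3(BJ)/def2-SVP in the gas phase. The refined energy on the same geometry is a barrier of 21.9 kcal/mol in electronic energy above the separated molecules at B3LYP-D3(BJ)/def2-TZVP//B3LYP-D3(BJ)/def2-SVP in the gas phase. Against that figure, the blind forecast of 22.5 kcal/mol for the barrier in electronic energy above the separated molecules at B3LYP-D3(BJ)/def2-TZVP//B3LYP-D3(BJ)/def2-SVP in the gas phase lies 0.6 kcal/mol over the calculated value and counts as a hit.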